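`O=Cc1cccc[c:4]1-[c:7]1[n:8][o:2][c:1](=O)[o:9]1`

Notes to self on this ring. Start from the drawing. C7 sits in a five-membered ring that runs C7, N8, O2, C1, O9 and back to C7, and C1 also carries a carbonyl oxygen. Outside the ring, C7 is bonded to C4 of a benzene ring, and the ring carbon next to C4 bears a formyl group. So the aryl group sits directly on a reacting carbon, and the formyl group is one atom away from C4.

The reaction as drawn: `O=Cc1cccc[c:4]1-[c:7]1[n:8][o:2][c:1](=O)[o:9]1>>O=Cc1cccc[c:4]1[N:8]=[C:7]=[O:9].O=[C:1]=[O:2]`.

The step drawn here, read from left to right, is a loss of carbon dioxide from a dioxazolone to an isocyanate (the Lossen type).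

Reading the two sides against each other, C4-N8 forms, while C4-C7, N8-O2 and C1-O9 break. C7-O9 rises to a double bond, and O2-C1 rises to a double bond as well.

The forecaster pictured a single concerted fragmentation with N8-O2 as the trigger. It reasoned that the aryl shift and both ring cleavages would run as one motion with partial bonding kept everywhere. The forecaster reasoned that rings of this type should survive room temperature and fragment on moderate heating. The forecaster expected the formyl group to reduce the migratory aptitude of the aryl group and to push the barrier up slightly. The forecaster reasoned that carbon dioxide and the isocyanate should more than repay the bonds broken, and that losing a ring with a weak nitrogen-oxygen bond should help.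

Time to put an energy on the saddle point. What follows is electronic energy at ωB97M-V/def2-TZVP on geometries from B3LYP-D3(BJ)/def2-SVP in the gas phase wherever nothing else is named, with each barrier counted from the reactant at its lowest located minimum.

The calculation gives a 41.6 kcal/mol barrier in electronic energy above the reactant at its lowest located minimum at ωB97M-V/def2-TZVP//B3LYP-D3(BJ)/def2-SVP in the gas phase. On the height of the climb: the blind forecast of 33.0 kcal/mol for the barrier in electronic energy above the reactant at its lowest located minimum at ωB97M-V/def2-TZVP//B3LYP-D3(BJ)/def2-SVP in the gas phase came out 8.6 kcal/mol too low.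

Now the ladder of energy kinds, one rung at a time. The first rung carries a 38.3 kcal/mol barrier in electronic energy with zero-point energy above the reactant at its lowest located minimum at ωB97M-V/def2-TZVP//B3LYP-D3(BJ)/def2-SVP in the gas phase. Next comes a 39.1 kcal/mol barrier in enthalpy above the reactant at its lowest located minimum at ωB97M-V/def2-TZVP//B3LYP-D3(BJ)/def2-SVP in the gas phase.

The free energy of activation is the difference in free energy between the transition state and the reactant, the quantity that enters a rate constant through an exponential.

Its first value here is a 37.7 kcal/mol barrier in free energy (harmonic, 1 atm) above the reactant at its lowest located minimum at ωB97M-V/def2-TZVP//B3LYP-D3(BJ)/def2-SVP in the gas phase. Its partner is a 37.7 kcal/mol barrier in free energy (harmonic, 1 M) above the reactant at its lowest located minimum at ωB97M-V/def2-TZVP//B3LYP-D3(BJ)/def2-SVP in the gas phase. Then comes a 37.8 kcal/mol barrier in free energy (low modes after Grimme, 1 atm) above the reactant at its lowest located minimum at ωB97M-V/def2-TZVP//B3LYP-D3(BJ)/def2-SVP in the gas phase. The last rung is a 37.8 kcal/mol barrier in free energy (low modes after Grimme, 1 M) above the reactant at its lowest located minimum at ωB97M-V/def2-TZVP//B3LYP-D3(BJ)/def2-SVP in the gas phase.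

Where the step leads: the calculation ends on a -45.6 kcal/mol reaction energy in electronic energy between the minima at the two ends of the path at ωB97M-V/def2-TZVP//B3LYP-D3(BJ)/def2-SVP in the gas phase. A second figure for the same two ends is a -50.9 kcal/mol reaction energy in electronic energy between the minima at the two ends of the path at B3LYP-D3(BJ)/def2-SVP in the gas phase. The last figure is a -43.1 kcal/mol reaction energy in electronic energy between the separate, relaxed molecules of the two sides at ωB97M-V/def2-TZVP//B3LYP-D3(BJ)/def2-SVP in the gas phase. The blind forecast of -45.0 kcal/mol for the reaction energy in electronic energy between the separate, relaxed molecules of the two sides at ωB97M-V/def2-TZVP//B3LYP-D3(BJ)/def2-SVP in the gas phase came out 1.9 kcal/mol too low, which counts as a hit.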